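`[CH:8]#[N+:3][CH2-:6].Cc1ccc(C[C:4]#[CH:7])cc1`

No bond has to be broken outright here; the two to make are C8-C7 and C6-C4, in `[CH:8]#[N+:3][CH2-:6].Cc1ccc(C[C:4]#[CH:7])cc1>>Cc1ccc(C[C:4]2=[CH:7][CH:8]=[N:3][CH2:6]2)cc1`. As drawn, from left to right, this step is a 1,3-dipolar cycloaddition of a nitrile ylide to an alkyne. The ylide is a chain of three heavy atoms: C8 carries one hydrogen and a triple bond to N3, which bears the formal plus charge, and N3 is singly bonded to C6, a methylene end with the formal minus charge. The alkyne is terminal. Its C7 carries one hydrogen, and its C4 carries a methylene link to a benzene ring with a methyl group para to that link. The two ends of the ylide, C8 and C6, each take one alkyne carbon: C8 bonds to C7, and C6 bonds to C4. The new ring in the product has five members, four carbons and one nitrogen. In it C4 and C7 share a double bond, C8 has a double bond to N3, C6 is a methylene between N3 and C4, and both formal charges are gone. Both barriers are electronic energies in the gas phase, counted from the complex of the two partners, on geometries from B3LYP-D3(BJ)/def2-SVP. Between B3LYP-D3(BJ)/def2-SVP and ωB97M-V/def2-TZVP this step's barrier moves by +1.7 kcal/mol: from 11.8 kcal/mol to 13.5 kcal/mol. Over 42 steps of the class, computed alike, that change has a median of +1.2 kcal/mol; its middle eight tenths run from +0.4 kcal/mol to +1.8 kcal/mol: this step lies inside that span. What carries over to a next step computed alike is the barrier at B3LYP-D3(BJ)/def2-SVP plus the class's median, with an allowance of 0.8 kcal/mol, as an estimate of the barrier at ωB97M-V/def2-TZVP: the sum lay that near in eight of ten or more of the steps counted. This step itself: 11.8 kcal/mol at B3LYP-D3(BJ)/def2-SVP against 13.5 kcal/mol at ωB97M-V/def2-TZVP, 1.7 kcal/mol apart; with the median added 13.0 kcal/mol, 0.5 kcal/mol apart: within the allowance. This step belongs to the 42 steps counted.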